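Look at the two molecules as drawn before you think about any energy. The diene is `CC[C:8]1=[CH:1][CH:2]=[CH:3]C1`, a five-membered ring in which C8, C1, C2 and C3 carry the two double bonds, and C8 also bears an ethyl group. Its partner is `O=[N+]([O-])[CH:4]=[CH2:7]`, where the nitro group sits on C4 and C7 is a plain methylene end. What must happen? C8-C4 forms and C3-C7 forms, giving `CC[C@@]12C=C[C@@H](C[C@@H]1[N+](=O)[O-])C2`. The reacting atoms make a ring of six at the transition state, and the path treated is the exo one.

How high would you put the climb, with structures alone? The forecaster reasoned that the nitro group pulls density out of the alkene, and it reasoned that the ring diene is rich in electrons and locked ready to react. The barrier should therefore be low for a cycloaddition. The forecaster thought that joining the ethyl-bearing carbon to the nitro-bearing carbon would cost something extra. For the reaction energy, the forecaster argued that two new sigma bonds replace two pi bonds, so a large release was expected.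

Now you need a convention: what follows is electronic energy at ωB97M-V/def2-TZVP on geometries from B3LYP-D3(BJ)/def2-SVP in the gas phase wherever nothing else is named, with each barrier counted from the separated molecules. For this saddle point the calculation gives a barrier of 9.9 kcal/mol in electronic energy above the separated molecules at ωB97M-V/def2-TZVP//B3LYP-D3(BJ)/def2-SVP in the gas phase. On that height, the blind forecast of 13.5 kcal/mol for the barrier in electronic energy above the separated molecules at ωB97M-V/def2-TZVP//B3LYP-D3(BJ)/def2-SVP in the gas phase came out 3.6 kcal/mol too high. The product side comes with a -34.7 kcal/mol reaction energy in electronic energy between the separate, relaxed molecules of the two sides at ωB97M-V/def2-TZVP//B3LYP-D3(BJ)/def2-SVP in the gas phase. The blind forecast of -31.0 kcal/mol for the reaction energy in electronic energy between the separate, relaxed molecules of the two sides at ωB97M-V/def2-TZVP//B3LYP-D3(BJ)/def2-SVP in the gas phase came out 3.7 kcal/mol too high.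

From where else can you count? The two partners form a complex, and from it you get a barrier of 14.6 kcal/mol in electronic energy above the complex of the two partners at ωB97M-V/def2-TZVP//B3LYP-D3(BJ)/def2-SVP in the gas phase. At the level of the geometries, counted from the complex of the two partners the barrier in electronic energy at B3LYP-D3(BJ)/def2-SVP in the gas phase is 8.7 kcal/mol higher than counted from the separated molecules. One caution: in a basis of this size each partner borrows the other's basis functions once the two are close, which lowers the complex and the transition state by a few kcal/mol against the separated molecules (basis-set superposition).

What do other levels make of the same structures? You find that keeping the structures of the saddle point and of the minima on both sides as B3LYP-D3(BJ)/def2-SVP gave them, the barrier in electronic energy above the separated molecules in the gas phase is 1.3 kcal/mol at B3LYP-D3(BJ)/def2-SVP, 11.2 kcal/mol at B3LYP/6-31G(d), 6.6 kcal/mol at B3LYP-D3(BJ)/def2-TZVP, 6.0 kcal/mol at M06-2X/6-311+G(d,p) and 9.9 kcal/mol at ωB97M-V/def2-TZVP. And a surrounding medium? For acetonitrile, going from the gas phase to the SMD (solvation model based on density) continuum model of acetonitrile at B3LYP-D3(BJ)/def2-SVP, in electronic energy, moves the barrier, counted from the separated molecules, by 0.3 kcal/mol, which counts as about the same. For toluene, going from the gas phase to a conductor-like polarizable continuum model of toluene at B3LYP-D3(BJ)/def2-SVP, in electronic energy, moves the barrier, counted from the separated molecules, by 0.1 kcal/mol, which counts as about the same.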